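`C[CH2:1][CH:4]1C[C:9]1(N)[C:3](N)=[CH2:8]`

The bonds to make and break, C8-H1, C1-H1 and C9-C4, are read off `C[CH2:1][CH:4]1C[C:9]1(N)[C:3](N)=[CH2:8]>>C/[CH:1]=[CH:4]\C/[C:9](N)=[C:3](/N)[CH3:8]`. A class here gathers steps in which the same bonds change; in this step a carbon-hydrogen bond forms, a carbon-carbon bond breaks, a carbon-hydrogen bond breaks, two carbon-carbon single bonds become double bonds and a carbon-carbon double bond becomes a single bond; its fellow members are steps that start from one molecule, from two public data sets, recomputed here. The class takes in which changing bonds share an atom and leaves out all else in a structure; in size the members go up to 10 non-hydrogen atoms. The reactant is a cyclopropane whose three-membered ring consists of C9, C4 and an unlabelled methylene carbon. C9 bears an amino group and the alkenyl carbon C3; C3 bears a second amino group and is doubly bonded to the terminal methylene carbon C8. C4 bears one hydrogen and an ethyl group, attached through its methylene carbon C1, which carries H1 and a methyl group. H1 passes from C1 to C8: C1-H1 breaks and C8-H1 forms. The ring bond C9-C4 breaks, and the cyclopropane opens. C4-C1 rises to a double bond, C9-C3 rises to a double bond, and C8-C3 drops to a single bond. At the saddle point the reacting atoms form a ring of six atoms: H1, C1, C4, C9, C3 and C8. The product is an open-chain diene in which the new double bond between C9 and C3 carries an amino group at each end, both on the same side, C8 is now a methyl group, and the methylene carbon of the former ring links C4 to C9. Geometries from B3LYP-D3(BJ)/def2-SVP; on them electronic energies in the gas phase, barriers from the minimum at the reactant end of the path. Between B3LYP/def2-SVP and B3LYP-D3(BJ)/def2-SVP this step's barrier moves by -1.6 kcal/mol: from 35.4 kcal/mol to 33.8 kcal/mol. Its class, 50 steps computed alike, has a median of -1.0 kcal/mol for that change, with eight of ten from -1.5 kcal/mol to -0.2 kcal/mol: this step lies under the lower end of that span. The rule to carry over to a next step of this class computed alike: barrier at B3LYP/def2-SVP plus the class's median gives the barrier at B3LYP-D3(BJ)/def2-SVP, within 0.8 kcal/mol for eight of ten or more of the steps counted. With nothing added this step's barriers at B3LYP/def2-SVP and at B3LYP-D3(BJ)/def2-SVP lie 1.6 kcal/mol apart; the class's median added gives a sum of 34.4 kcal/mol, 0.6 kcal/mol away: within the allowance; the allowance is the longer of the span's two sides from the median, so a step beyond the end nearer the median can still lie within the allowance. This step is itself among the 50 steps counted.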